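Draw the two partners and look at what sits on the reacting atoms. In `Fc1ccccc1[C:3]#[N+:9][S-:5]` a fluorophenyl ring, with its fluorine on the ring carbon next to the point of attachment, sits on C3. C3 is triple-bonded to N9, which carries a formal plus charge, and N9 is bonded to S5, which carries a formal minus charge and has no other group on it. The other partner, `Cl[C:6]#[CH:4]`, is a two-carbon alkyne with chlorine on C6 and a bare hydrogen on C4.

C3 and S5 are the two ends that can reach the alkyne, and each needs one of its carbons. That gives two ways to line the partners up. On the substituted carbon at carbon path, `Fc1ccccc1[C:3]#[N+:9][S-:5].Cl[C:6]#[CH:4]>>Fc1ccccc1-[c:3]1[n:9][s:5][cH:4][c:6]1Cl`, C3-C6 forms, S5-C4 forms, and the chlorine ends up on the ring carbon next to the aryl-bearing carbon. On the substituted carbon at sulfur path, `Fc1ccccc1[C:3]#[N+:9][S-:5].Cl[C:6]#[CH:4]>>Fc1ccccc1-[c:3]1[n:9][s:5][c:6](Cl)[cH:4]1`, C3-C4 forms, S5-C6 forms, and the chlorine ends up on the ring carbon bonded to sulfur. Either way the product is a five-membered ring holding nitrogen and sulfur side by side, and the fluorophenyl ring comes along unchanged as a group on that ring.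

The forecaster reasoned from these structures alone. It reasoned that the carbon-carbon bond would be the shorter and more developed of the two new bonds at the transition state. It thought that joining the aryl-bearing C3 to the chlorine-bearing C6 would bring the two substituted atoms together in just that bond. The forecaster thought that chlorine would leave C4 the more exposed carbon and C6 the shielded one. It reasoned that the long, soft sulfur would tolerate the chlorine well on C6. The forecaster argued that C3 would prefer C4 because the lone pairs of chlorine would push charge density onto that carbon. The forecaster expected that the substituted carbon at sulfur path would have the lower barrier. It guessed a definite size for the gap in that direction.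

Barriers are counted from the separated molecules; unless something else is named they are given in electronic energy, in the gas phase, at ωB97M-V/def2-TZVP//B3LYP-D3(BJ)/def2-SVP. On the order of the two paths, the blind forecast that the substituted carbon at sulfur path would have the lower barrier does not hold: the barrier in electronic energy above the separated molecules at ωB97M-V/def2-TZVP//B3LYP-D3(BJ)/def2-SVP in the gas phase on the substituted carbon at carbon path, 11.7 kcal/mol, is lower than that on the substituted carbon at sulfur path, 12.9 kcal/mol. The blind forecast of 2.0 kcal/mol for the gap by which the substituted carbon at sulfur path would lie below the other, both barriers taken in electronic energy above the separated molecules at ωB97M-V/def2-TZVP//B3LYP-D3(BJ)/def2-SVP in the gas phase, came out 3.2 kcal/mol too large.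

With the two barriers side by side, the substituted carbon at carbon path is favoured over the substituted carbon at sulfur path, of the paths computed. In the calculation, the barrier in electronic energy above the separated molecules at ωB97M-V/def2-TZVP//B3LYP-D3(BJ)/def2-SVP in the gas phase of the substituted carbon at carbon path lies 1.2 kcal/mol below that of the substituted carbon at sulfur path. That verdict belongs to the level named in it; the levels tried split on it, and some name the other path. At the level used for the geometries, the barrier in electronic energy above the separated molecules at B3LYP-D3(BJ)/def2-SVP in the gas phase on the substituted carbon at sulfur path, 8.5 kcal/mol, and that on the substituted carbon at carbon path, 8.2 kcal/mol, are about the same. For the overall change from partners to ring, the reaction energy in electronic energy between the separate, relaxed molecules of the two sides at ωB97M-V/def2-TZVP//B3LYP-D3(BJ)/def2-SVP in the gas phase on the substituted carbon at sulfur path, -91.7 kcal/mol, and that on the substituted carbon at carbon path, -91.3 kcal/mol, are about the same.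

Now to the new bonds themselves, the part a chemist would want to picture. Bond orders are Wiberg bond orders in the IAO basis, at B3LYP-D3(BJ)/def2-SVP. The transition state is early in both paths. Take the line-up that joins the two substituted carbons: C3-C6 has made 17% of its change in bond order at the transition state of the substituted carbon at carbon path, and S5-C4 has made 20% of its change in bond order. S5-C4 and C3-C6 are about equally far along at the transition state of the substituted carbon at carbon path. Turn to the line-up that joins the aryl carbon to the bare carbon: C3-C4 has made 18% of its change in bond order at the transition state of the substituted carbon at sulfur path, and S5-C6 has made 18% of its change in bond order. C3-C4 and S5-C6 are about equally far along at the transition state of the substituted carbon at sulfur path. Setting the two paths next to each other, the mean share of their change in bond order that the two forming bonds have made at the transition state of the substituted carbon at sulfur path, 18%, and that at the transition state of the substituted carbon at carbon path, 19%, are about the same. Synchronicity puts a single number on how evenly the two new bonds move. The synchronicity at the transition state of the substituted carbon at sulfur path, 0.98, is larger than that at the transition state of the substituted carbon at carbon path, 0.92.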